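Look at this drawing with me, `COC(OC)[C:4](/[CH:5]=[CH:1]\[CH:9]=[CH2:2])=[C:3]=O>>COC(OC)[C:4]1=[CH:5][CH:1]=[CH:9][CH2:2][C:3]1=O`, and ask which groups sit on or next to the reacting atoms. At one end of the chain you have C2, a methylene end with two hydrogens and no substituent. At the other end stands C3, the central carbon of a ketene, and on its neighbour C4 sits a dimethoxymethyl group: one carbon bearing two methoxy groups and a hydrogen. As drawn, from left to right, this step is a six-electron ring closure of a dienylketene to a cyclohexa-2,4-dienone.

What is the molecule on the left? It is an open chain, with the ketene on C4 and a conjugated pair of carbon-carbon double bonds running out to the methylene end. And the molecule on the right? It is a six-membered carbon ring, with C3 now the carbon of a ketone and C2 a ring methylene. Which bond is new on the product side? C3-C2 forms, and that one bond closes the ring. Which bonds are gone? No bond breaks outright, and every atom on the left reappears on the right, but three double bonds of the reactant are gone as double bonds. You can read those changes straight off the two drawings: C3-C4 drops to a single bond, C4-C5 rises to a double bond, C5-C1 drops to a single bond, C1-C9 rises to a double bond, and C9-C2 drops to a single bond.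

Everything here is at B3LYP-D3(BJ)/def2-SVP in the gas phase, the geometries and harmonic frequencies too; the class is one in which one molecule becomes another; each reaction energy is the difference between the reactant and the product, each at its lowest located minimum: what the product side has, less what the reactant side has; each species counts as an ideal gas at 1 atm, 298.15 K. In electronic energy the reaction energy is -29.0 kcal/mol, in free energy -25.9 kcal/mol: this step's correction comes to +3.1 kcal/mol. The correction splits into +0.9 kcal/mol from zero-point energy and thermal enthalpy and +2.2 kcal/mol from the entropy term. Across all classes, over 14,077 computed steps in which one molecule becomes another (none larger than 26 non-hydrogen atoms), the median correction is 0.0 kcal/mol, four in five from -1.7 kcal/mol to +2.8 kcal/mol; so a step of no known class is estimated by its electronic reaction energy unchanged, with 2.8 kcal/mol as the margin. In this one class 127 steps are counted: median correction +3.4 kcal/mol, four fifths of them between +2.6 kcal/mol and +4.3 kcal/mol; this step lies inside that range. On a further step of the class the estimate of the reaction energy in free energy is its electronic reaction energy plus 3.4 kcal/mol, give or take 0.9 kcal/mol, as far as that range reaches from the median; it is the correction's spread that the margin measures: how accurate the reaction energy is at this level is another matter. Here the rule by the count of molecules leaves -29.0 kcal/mol as it stands, and the calculation gives -25.9 kcal/mol: a gap of 3.1 kcal/mol, outside that rule's margin of 2.8 kcal/mol. The class's rule yields -29.0 kcal/mol plus 3.4 kcal/mol, that is -25.6 kcal/mol, and leaves 0.3 kcal/mol to the computed -25.9 kcal/mol: inside the class's margin of 0.9 kcal/mol; the nearer estimate is the class's.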